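Bonds to make and break in `C[C:8](=[O:1])[O:3][C@H:2](C#N)[CH3:6]>>C[C:8]([OH:1])=[O:3].N#C[CH:2]=[CH2:6]`: H6-O1 forms, H6-C6 breaks and C2-O3 breaks. The step drawn here, read from left to right, is an ester pyrolysis (syn elimination of an acid from a carboxylic or carbonic ester).

Start with the reactant, `C[C:8](=[O:1])[O:3][C@H:2](C#N)[CH3:6]`, plain `CC(=O)O[C@@H](C)C#N`: a single molecule, the acetate ester of lactonitrile. Take the acid half of it. C8 carries a methyl group, a double bond to O1 and a single bond to O3. Now the other half. O3 is joined to C2, a stereocentre as drawn, and C2 carries one hydrogen, the cyano group and the carbon C6. C6 is a methyl carbon with three hydrogens, and H6 is the one of them that moves. The other two hydrogens on C6 stay where they are, and so does the hydrogen on C2. The cyano group and the methyl group on C8 stand beside the reacting atoms and appear in none of the bond changes.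

So two bonds break and one forms, and three further bonds change order. C6-C2 rises to a double bond. O3-C8 rises to a double bond. C8-O1 drops to a single bond. Reading round the atoms involved gives O1, C8, O3, C2, C6, H6, and then back to O1 through the new bond. At the saddle point these reacting atoms form a ring of six atoms.

One molecule gives two: acetic acid, `C[C:8](=[O:3])[OH:1]`, and acrylonitrile, `[CH2:6]=[CH:2]C#N`. New in the acid is the hydroxyl group at O1, which bears the former H6, while O3 is now its carbonyl oxygen. New in the nitrile is the carbon-carbon double bond: C2 bears the cyano group and one hydrogen, and C6 is a methylene end.

Both barriers count from the reactant at its lowest located minimum, at B3LYP-D3(BJ)/def2-SVP, with geometries and harmonic frequencies of that level, as an ideal gas at 298.15 K and 1 atm; in this class one molecule passes through the saddle point. Added here are the changes in zero-point energy and thermal enthalpy and the entropy term, which is minus the temperature times the change in entropy. 47.2 kcal/mol in electronic energy, 42.6 kcal/mol in free energy: a correction of -4.6 kcal/mol. One molecule keeps its translation and nearly all its rotation: the entropy term alone comes to -0.1 kcal/mol. Four in five of 208 counted reactions of the class show a correction from -5.8 kcal/mol to -3.8 kcal/mol, median -4.8 kcal/mol; here it lies inside that range. A margin of 1.0 kcal/mol around the electronic barrier less 4.8 kcal/mol took in at least four in five of these reactions: keep it for a further reaction. Here: 42.4 kcal/mol with the median correction, 42.6 kcal/mol by the calculation: 0.2 kcal/mol apart, inside the margin.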